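The bonds to be made and broken are named by the labels of the drawn reaction `OCNN=[C:6]=[NH:7].[CH4:5]>>OCN/N=[C:6](/[NH2:7])[CH3:5]`. The steps of one class all share one pattern of changing bonds between the same elements; in this step a carbon-carbon bond forms, a hydrogen-nitrogen bond forms, a carbon-hydrogen bond breaks and a carbon-nitrogen double bond becomes a single bond; the members are steps that start from two molecules, taken from a public data set and computed anew. Membership goes by the changing bonds and by which of them share an atom, not by what else the molecules bear; the largest member has 10 non-hydrogen atoms. C5-C6 and N7-H5 form, C5-H5 breaks, and C6-N7 drops to a single bond. One molecule is a carbodiimide. Its central carbon C6 bears no hydrogen and is doubly bonded on one side to N7, which carries one hydrogen, and on the other side to an unlabelled nitrogen. That nitrogen carries the chain of the molecule: a further nitrogen with one hydrogen, then a methylene carbon, then a hydroxyl group. The partner is methane, in which C5 carries four hydrogens, H5 among them. Both reactants are neutral as drawn. Methane is split across the C6-N7 double bond: C5 attaches to C6, and H5 attaches to N7. At the saddle point C5, C6, N7 and H5 make up a ring of four atoms. In the product C5, with three hydrogens left, is a methyl group on C6, and N7, with two hydrogens, is an amino group on C6; these two groups stand on C6 beside its double bond to the chain nitrogen. Both barriers count from the separated molecules, at B3LYP-D3(BJ)/def2-SVP in the gas phase, with geometries and harmonic frequencies of that level; in this class two molecules meet at the saddle point. The zero-point energy is the vibrational energy left at absolute zero; the saddle point's share less the starting point's is added to the electronic barrier. The electronic barrier of this step, 70.0 kcal/mol, becomes 68.6 kcal/mol with zero-point energy: the correction amounts to -1.4 kcal/mol. 75 steps of the class are counted: their median correction is -1.8 kcal/mol, and four of five run from -2.5 kcal/mol to -0.5 kcal/mol; this step's correction lies inside that range. With 1.8 kcal/mol taken off, the electronic barrier met the barrier with zero-point energy within 1.3 kcal/mol in at least four of five counted steps; the same serves for a further step of the class. Checked on this step itself: 68.2 kcal/mol from the rule, 68.6 kcal/mol from the calculation, a distance of 0.4 kcal/mol, inside the margin.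

How often such an estimate holds was counted on some computed cases of the class; for further cases it may hold less often.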